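I read the groups first. The step as drawn is `COC(=O)[C:6]1=[CH:5][C@@H:7]2[C:1](=O)[O:10][C@H:9]1[C:4](C(F)(F)F)=[C:3]2C>>COC(=O)[c:6]1[cH:5][cH:7][c:3](C)[c:4](C(F)(F)F)[cH:9]1.O=[C:1]=[O:10]`. C7 and C9 are the two bridgeheads, and each carries one hydrogen. C1 is the carbonyl carbon of the bridge, and it is bonded to C7. O10 is the bridge oxygen, and it is bonded to C9. C1 and O10 are bonded to each other. On one side of C9 stands C4 with the trifluoromethyl group. On the other side of C9 stands C6 with the ester group. C3 stands next to C7 and bears the methyl group. C5 is the alkene carbon that has a hydrogen. The carbocycle of the reactant has six ring atoms, all carbon. Two bonds break: C7-C1 and C9-O10. As drawn, from left to right, this step is a retro-Diels-Alder loss of carbon dioxide from the bicyclic adduct of a 2-pyrone and an alkyne.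

The forecaster reasoned that a benzene ring and carbon dioxide would give a very large driving force. With that driving force, the transition state should resemble the reactant and lie early. The forecaster pictured one concerted event through one saddle point. It reasoned that C9-O10 would change ahead of C7-C1, since the carbon-oxygen bond should be the more polarized and the weaker one. The forecaster judged that stretching two sigma bonds at once would be the main cost of the barrier.

Now I walk the path. What follows is electronic energy at B3LYP-D3(BJ)/def2-SVP in the gas phase wherever nothing else is named, with each barrier counted from the minimum at the reactant end of the path. By bond order is meant the Wiberg bond order in the IAO basis. I start with C7-C1 and C9-O10. In the calculation, at 1% of the stretch of the path in which the bonds change the electronic energy at B3LYP-D3(BJ)/def2-SVP in the gas phase is 4.1 kcal/mol above the minimum at the reactant end of the path, with C7-C1 at 1.57 Å (bond order 0.86), C9-O10 at 1.55 Å (0.83).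

Where is the saddle point? The transition state lies at 36% of the stretch of the path in which the bonds change. I compare the two breaking bonds there. At the transition state, C7-C1 is less advanced than C9-O10. As for the position of that saddle point, the blind forecast that the transition state would be early does not hold: judged by how far the bond changes have come at the transition state, 40% on average (under 40% early, over 60% late), the transition state is central; the per cent of the stretch says where it lies on the way, which is another measure.

What of the sequence of C9-O10 and C7-C1? The blind forecast that C9-O10 would change before C7-C1 along the path has the numbers leaning for it: they put C9-O10 ahead, though not by enough on every measure for a firm call.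

How high is the climb? It comes out as a barrier in electronic energy above the minimum at the reactant end of the path at ωB97M-V/def2-TZVP//B3LYP-D3(BJ)/def2-SVP in the gas phase that comes to 19.1 kcal/mol. The calculation also gives a barrier in electronic energy above the minimum at the reactant end of the path at B3LYP-D3(BJ)/def2-SVP in the gas phase that comes to 14.9 kcal/mol. The blind forecast of 28.0 kcal/mol for the barrier in electronic energy above the minimum at the reactant end of the path at B3LYP-D3(BJ)/def2-SVP in the gas phase was 13.1 kcal/mol too high.

On the shape of the whole profile, the blind forecast that the path would run in one stage holds: the path runs in one stage.

Then I look at C7-C1 and C9-O10 once more. The computed path has this: at 98% of the stretch of the path in which the bonds change the electronic energy at B3LYP-D3(BJ)/def2-SVP in the gas phase is 22.8 kcal/mol below the minimum at the reactant end of the path, with C7-C1 at 2.39 Å (bond order 0.07), C9-O10 at 2.36 Å (0.02). The point at 98% of that stretch is not the path's end: its energy stands 29.1 kcal/mol above the minimum at the product end of the path. The step comes with a -51.9 kcal/mol reaction energy in electronic energy between the minima at the two ends of the path at B3LYP-D3(BJ)/def2-SVP in the gas phase.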